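The question is which bonds change in this reaction and what its barrier is. In `COC(=O)[C:5]#[N+:8][S-:7]` the methyl ester group sits on C5, and C5 is triple-bonded to N8; N8 carries a positive formal charge and the terminal atom S7 a negative one. In `C[C:9](C)=[CH:6]CC#N` the double bond joins C9 and C6: C9 carries two methyl groups, and C6 carries one hydrogen and a methylene group that ends in the cyano group. The product as drawn is `COC(=O)[C:5]1=[N:8][S:7][C@@H:6](CC#N)[C:9]1(C)C`.

The step drawn here, read from left to right, is a 1,3-dipolar cycloaddition of a nitrile sulfide to an alkene.

The nitrile sulfide contributes three atoms in a row, C5, N8 and S7, and the alkene contributes two, C9 and C6. The two ends of that row bond to the two alkene carbons. C5-C9 forms between the carbon bearing the ester group and the carbon with the two methyl groups. S7-C6 forms between the negatively charged sulfur and the carbon with the hydrogen and the methylene group. C5-N8, drawn triple in the reactant, is drawn double in the product, and C9-C6 drops to a single bond. The ester group and the cyano group have no bond that changes.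

New in the product is a five-membered ring of one nitrogen, one sulfur and three carbons, closed by the two new bonds. The formal charges on N8 and S7 are gone, and S7 now bears two single bonds, to N8 and C6. C9 now bears four carbons, and C6 is drawn as a stereocentre.

Counted from the separated molecules; in this class two molecules meet at the saddle point; all at B3LYP-D3(BJ)/def2-SVP in the gas phase, the geometries and harmonic frequencies too. The energy that vibrations keep at absolute zero, the zero-point energy, differs between starting point and saddle point: that difference is added. This reaction's barrier: 4.9 kcal/mol in electronic energy, 5.9 kcal/mol with zero-point energy; the correction is +1.0 kcal/mol. In the 491 reactions counted for this class the median correction is +1.0 kcal/mol, four in five from +0.7 kcal/mol to +1.3 kcal/mol. What to try on a further reaction of the class: add 1.0 kcal/mol, allow a margin of 0.3 kcal/mol; at least four cases in five stayed inside that. Here: 4.9 kcal/mol plus 1.0 kcal/mol makes 5.9 kcal/mol, against 5.9 kcal/mol computed: 0.0 kcal/mol apart, inside the margin.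

How often such an estimate holds was counted on some computed cases of the class; for further cases it may hold less often.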